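Here is the problem on the board: `C=[C:5]([O:2][C:7](=C)C)[N:3](C)O>>C=[C:7](C)[N:3](C)O.C=[C:5]=[O:2]`. How high is the barrier above the reactant, and how long are N3-C7, C7-O2 and N3-C5 at the transition state? We want the answer in the following convention. The energies are electronic energies at B3LYP-D3/TZVP in the gas phase, each side as the set optimised it, each molecule on its own: the energies and the saddle point come from the RGD1 data set, which assigned the saddle point to this reaction with a trained classifier and reports no path followed from it at a DFT level. Ours are the bond orders (Wiberg, IAO basis) and the IAO charges, at B3LYP-D3(BJ)/def2-SVP on the set's geometries.

Let us read the structures. In the reactant `C=[C:5]([O:2][C:7](=C)C)[N:3](C)O`, C5 carries a methylene end, the oxygen O2 and the nitrogen N3, and O2 in turn holds the propenyl carbon C7. In the products, C7 sits on N3 in `C=[C:7](C)[N:3](C)O`, and C5 keeps O2 alone in `C=[C:5]=[O:2]`. So N3-C7 forms, while C7-O2 breaks and N3-C5 breaks. The drawn C5-O2 bond rises to a double bond.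

What kind of transition state brings these atoms into contact? N3, C5, O2 and C7 are the reacting atoms, and they form a ring of four atoms at the saddle point. How are the three distances set in that ring? The optimised structure has 1.73 Å for N3-C7 and 1.81 Å for C7-O2 and 1.48 Å for N3-C5 at the transition state.

How far has each bond changed in this one picture? On the bond that forms, N3-C7 has made 57% of its change in bond order. On the two that break, C7-O2 has made 52% of its change in bond order, and N3-C5 has made 20% of its change in bond order. In bond orders, the bond order of C7-O2 at the transition state, 0.48, is smaller than that of N3-C5, 0.88. Where does that place the saddle point overall? We find that on average the three forming and breaking bonds stand at 43% of their change in bond order at the transition state, and the saddle point is central.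

Now, how high is the climb? The calculation gives a barrier of 45.1 kcal/mol above the reactant. What is the reaction energy? The result is a reaction energy of 4.9 kcal/mol. For the way back there is a reverse barrier above the separate products that comes to 40.3 kcal/mol.

The answer: a barrier of 45.1 kcal/mol above the reactant at B3LYP-D3/TZVP; N3-C7 at 1.73 Å and C7-O2 at 1.81 Å and N3-C5 at 1.48 Å at the transition state.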